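Start with what you can read off the drawing: `c1[cH:8][cH:4][cH:11][c:2]([O:3][CH2:6][CH:7]=[CH2:5])[c:9]1C1OCCO1>>C1=[C:9](C2OCCO2)[C:2](=[O:3])[C@@H:11]([CH2:5][CH:7]=[CH2:6])[CH:4]=[CH:8]1`. On the left, the ring carbon C2 carries the oxygen O3, and O3 carries a three-carbon chain running C6, C7, C5, with a double bond at its methylene end C5. Now look at the two ring neighbours of C2. C9 bears a five-membered ring with two oxygens in it, and C11 bears a hydrogen. Which bonds have to change? Compare the two sides: C11-C5 forms and O3-C6 breaks. On the right, C2-O3 rises to a double bond, C6-C7 rises to a double bond, and C7-C5 drops to a single bond. C11 now holds its hydrogen and the chain, attached through C5. The step drawn here, read from left to right, is a Claisen-type [3,3]-sigmatropic rearrangement of an allyl vinyl or allyl aryl ether, sulfide or amine.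

At the saddle point, six of the labelled atoms form a ring, and its shape is chair. The saddle point and the minima on both sides were optimised at B3LYP-D3(BJ)/def2-SVP, and every other level you will meet here is a single point on those geometries. So you have two open questions. How high is the barrier at the geometry's own level? And how far does that number differ from level to level?

Before any energy, note the setting, unless another is named: electronic energy, B3LYP-D3(BJ)/def2-SVP, the gas phase, with a barrier measured from the reactant at its lowest located minimum. For the climb to the saddle point, the calculation gives a 29.7 kcal/mol barrier at B3LYP-D3(BJ)/def2-SVP in the gas phase, in electronic energy, above the reactant at its lowest located minimum. The step as a whole carries an 8.4 kcal/mol reaction energy at B3LYP-D3(BJ)/def2-SVP in the gas phase, in electronic energy, between the reactant and the product, each at its lowest located minimum.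

Now keep the geometries and change the basis set. What do you get at B3LYP-D3(BJ)/def2-TZVP? On those geometries you get a 29.0 kcal/mol barrier at B3LYP-D3(BJ)/def2-TZVP//B3LYP-D3(BJ)/def2-SVP in the gas phase, in electronic energy, above the reactant at its lowest located minimum. For the two ends of the step, you get an 8.2 kcal/mol reaction energy at B3LYP-D3(BJ)/def2-TZVP//B3LYP-D3(BJ)/def2-SVP in the gas phase, in electronic energy, between the reactant and the product, each at its lowest located minimum. Set against B3LYP-D3(BJ)/def2-SVP, B3LYP-D3(BJ)/def2-TZVP//B3LYP-D3(BJ)/def2-SVP moves the barrier, counted from the reactant at its lowest located minimum, by 0.7 kcal/mol: the two values count as about the same; both barriers are in electronic energy in the gas phase.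

Next, take B3LYP/6-31G(d). What stands there? You find a 32.9 kcal/mol barrier at B3LYP/6-31G(d)//B3LYP-D3(BJ)/def2-SVP in the gas phase, in electronic energy, above the reactant at its lowest located minimum. Beside it stands a 10.5 kcal/mol reaction energy at B3LYP/6-31G(d)//B3LYP-D3(BJ)/def2-SVP in the gas phase, in electronic energy, between the reactant and the product, each at its lowest located minimum. Set against B3LYP-D3(BJ)/def2-SVP, B3LYP/6-31G(d)//B3LYP-D3(BJ)/def2-SVP raises the barrier, counted from the reactant at its lowest located minimum, by 3.2 kcal/mol; both barriers are in electronic energy in the gas phase.

One name remains, M06-2X/6-311+G(d,p), so what does it give on the same geometries? The calculation arrives at a 36.6 kcal/mol barrier at M06-2X/6-311+G(d,p)//B3LYP-D3(BJ)/def2-SVP in the gas phase, in electronic energy, above the reactant at its lowest located minimum. For reactant and product, you read an 8.6 kcal/mol reaction energy at M06-2X/6-311+G(d,p)//B3LYP-D3(BJ)/def2-SVP in the gas phase, in electronic energy, between the reactant and the product, each at its lowest located minimum. Set against B3LYP-D3(BJ)/def2-SVP, M06-2X/6-311+G(d,p)//B3LYP-D3(BJ)/def2-SVP raises the barrier, counted from the reactant at its lowest located minimum, by 6.9 kcal/mol; both barriers are in electronic energy in the gas phase.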